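`[Pd+:3]<-1<-2(<-[P:1](CC[P:6]1(C(C)C)C(C)C)(C(C)C)C(C)C)([c:2]1c(cc(O)c(C(=O)N(C)Cc3ccc(C(=O)NO)cc3)c1)O)<-[CH2:4]=[CH:5]2C(=O)OC`

The organic partner is an aryl group bound to Pd3 through C2, a benzene ring with hydroxy groups on the carbons ortho and para to C2 and an amide on a carbon meta to it. The amide nitrogen carries a methyl group and a benzyl group, and the ring of that benzyl group bears a hydroxamic acid. Beside the aryl group sits methyl acrylate, held side-on on Pd3 through C4 and C5, with the ester on C5. The step reads:

`[Pd+:3]<-1<-2(<-[P:1](CC[P:6]1(C(C)C)C(C)C)(C(C)C)C(C)C)([c:2]1c(cc(O)c(C(=O)N(C)Cc3ccc(C(=O)NO)cc3)c1)O)<-[CH2:4]=[CH:5]2C(=O)OC>>[Pd+:3]1<-2(<-[c:2]3([CH2:4][C@@H:5]1C(=O)OC)cc(C(N(C)Cc1ccc(C(=O)NO)cc1)=O)c(O)cc3O)<-[P:6](C(C)C)(CC[P:1]2(C(C)C)C(C)C)C(C)C`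

What happens here is the shift of an aryl carbon from cationic palladium to a bound alkene. In the drawing C2-C4 forms while Pd3-C4 breaks and Pd3-C2 loosens; C4-C5 drops from a double to a single bond, and Pd3-C5 goes from a dative to a single bond. The ligands of Pd3 at the start include bis(diisopropylphosphino)ethane. P1 and P6 form a chelate ring with Pd3 through their carbon bridge, and each phosphorus carries isopropyl groups. In the drawn end, C4 is bonded to C2 and C5, C5 is bonded to Pd3 and carries the ester, and the aryl ring keeps its hydroxy groups and its amide. A neural network potential named OrbMol v2 provided both energies and geometries.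

The drawing leaves several matters open. How are the donors arranged on Pd3? On Pd3, C2 lies opposite P1 at the start and C5 opposite P6 at the end; forms with the ligands rearranged were not examined. Does the alkene first have to turn? The alkene starts near the plane of the other ligands, so no turn from an upright form is in the barrier. Does C2 part from the metal at the end? C2 stays on Pd3 at the end in a looser hold, drawn as an arrow.

Now the shape at the three points. How far must C4 travel to reach C2? At the start C2-C4 is 2.74 Å, at the transition state 2.05 Å, at the end 1.53 Å. What happens to the old bonds to the metal? At the start Pd3-C2 is 2.06 Å, at the transition state 2.13 Å. At the transition state Pd3-C4 is 2.40 Å; it is 2.38 Å at the start and 2.73 Å at the end. What becomes of the alkene itself? C5-C4 passes from 1.35 Å through 1.42 Å at the transition state to 1.52 Å. Pd3-C5 runs from 2.16 Å in the transition state to 2.08 Å at the end. How does the chelate answer? Pd3-P6 runs from 2.27 Å through 2.30 Å in the transition state to 2.39 Å. Pd3-P1 is 2.39 Å at the start, 2.32 Å at the saddle and 2.28 Å at the end. How wide is the angle at Pd3 between the aryl carbon and the alkene? The angle C2-Pd3-C5 is 104° at the start and 88° at the saddle.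

The energies come last. OrbMol v2 was fitted to ωB97M-V/def2-TZVPD; a small network taught at this level on similar steps corrected its electronic energies. The complex is a singly charged cation, taken without a counterion. Barriers are counted from the starting minimum, in gas-phase electronic energy. This step has an 8.5 kcal/mol barrier. The barrier is that of a single initial conformer. The end lies 14.4 kcal/mol below the start. The profile also carries a return barrier of 22.9 kcal/mol.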